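Start with the groups on and next to the reacting atoms in `O[C@@H](CC[CH:9]=[O:2])[CH3:7]>>O[C@H]1CC[C@H:9]([OH:2])[CH2:7]1`. At one end of the five-carbon chain you have an aldehyde group: C9 carries O2 as its double-bonded oxygen, one hydrogen and a methylene neighbour. At the other end you have a methyl group, C7, and H7 is one of its three hydrogens. Next to C7 sits a carbon that bears a hydroxyl group and one hydrogen, a stereocentre as drawn. Two methylene groups link that carbon to C9. Its class: steps of two public data sets, computed anew, in which bonds between the same elements form, break and change their order in the same pattern.

What happens between the two ends of this chain? C7 and C9 are the two carbons that join, and C7-C9 forms as a new carbon-carbon bond. And where does H7 go? The C7-H7 bond breaks, and H7 lands on the aldehyde oxygen, where O2-H7 forms. In the same step C9-O2 drops to a single bond. Which atoms take a direct part, then? There are four of them: C7, H7, O2 and C9. At the saddle point these reacting atoms form a ring of four atoms. What about the hydroxyl group that is already there? Its oxygen appears on both sides of the arrow with the same neighbours.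

And what is new on the right of the arrow? You now have a carbocycle of five carbons. In it, C9 is a stereocentre as drawn and bears a new hydroxyl group, made of O2 and the former H7, and C7 is a ring methylene between the two carbons that carry hydroxyl groups.

Electronic energies in the gas phase, barriers from the minimum at the reactant end of the path; both levels on geometries from B3LYP-D3(BJ)/def2-SVP. At M06-2X/def2-TZVP this step's barrier is 84.0 kcal/mol, at ωB97M-V/def2-TZVP 83.8 kcal/mol: a move by -0.2 kcal/mol. The 95 steps of its class computed alike show -0.4 kcal/mol in the median for that change, eight of ten between -1.8 kcal/mol and +0.6 kcal/mol: this step lies inside that span. Between M06-2X/def2-TZVP and ωB97M-V/def2-TZVP the class's median move is small, -0.4 kcal/mol: on a next step of this class computed alike it is the allowance that counts: 1.4 kcal/mol around the barrier at M06-2X/def2-TZVP with the median added, as in eight of ten or more of these steps. On this step itself 84.0 kcal/mol with the median added gives 83.6 kcal/mol, 0.2 kcal/mol from the 83.8 kcal/mol at ωB97M-V/def2-TZVP: within that allowance; without the median added the miss is 0.2 kcal/mol; this step is itself among the 95 steps counted.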